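Nitrous oxide, `[N-:6]=[N+:9]=[O:3]`, is a chain of three atoms: the terminal nitrogen N6 with a formal negative charge, the central nitrogen N9 with a formal positive charge, and the terminal oxygen O3 bonded to N9. The alkene `[CH2:7]=[C:2](CC)C(=O)OC` has two unlike carbons at its double bond. C2 bears an ethyl group and the ester group. C7 is a bare methylene, with two hydrogens on it.

Which bonds can form between these two molecules? The terminal atoms of the chain, N6 and O3, must each bond to one alkene carbon, and there are two ways to pair them. On the substituted carbon at nitrogen path, N6 bonds to C2 and O3 bonds to C7: `[N-:6]=[N+:9]=[O:3].CC[C:2](C(=O)OC)=[CH2:7]>>CC[C@@:2]1(C(=O)OC)[N:6]=[N:9][O:3][CH2:7]1`. On the substituted carbon at oxygen path, O3 bonds to C2 and N6 bonds to C7: `[N-:6]=[N+:9]=[O:3].CC[C:2](C(=O)OC)=[CH2:7]>>CC[C@:2]1(C(=O)OC)[O:3][N:9]=[N:6][CH2:7]1`. The products are `CC[C@:2]1(C(=O)OC)[CH2:7][O:3][N:9]=[N:6]1` and `CC[C@@:2]1(C(=O)OC)[CH2:7][N:6]=[N:9][O:3]1`. Each is a ring of five atoms, with the ethyl group and the ester group together on C2. On both paths O3-N9 drops to a single bond and C2-C7 drops to a single bond.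

Which pairing should the structures favour? The forecaster reasoned, probably mistakenly, that N6 would be the nucleophilic atom of the chain and O3 the electrophilic atom; in nitrous oxide the oxygen is usually taken as the nucleophilic end and the terminal nitrogen as the electrophilic end. It reasoned that the ester group would pull electron density out of the double bond and leave the largest empty-orbital lobe on C7. From its own premises, the forecaster judged that the best orbital match would be N6 onto C7, with O3 closing onto C2. The forecaster pictured the nitrogen bond running ahead of the carbon-oxygen bond. It argued that the short nitrogen contact should go to the bare methylene and the long oxygen contact to the carbon with both groups. In the forecaster's view both arguments would point the same way. The forecaster expected that the substituted carbon at oxygen path would have the lower barrier.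

Barriers are counted from the separated molecules; unless something else is named they are given in electronic energy, in the gas phase, at ωB97M-V/def2-TZVP//B3LYP-D3(BJ)/def2-SVP. The blind forecast that the substituted carbon at oxygen path would have the lower barrier does not hold: the barrier in electronic energy above the separated molecules at ωB97M-V/def2-TZVP//B3LYP-D3(BJ)/def2-SVP in the gas phase on the substituted carbon at oxygen path, 27.9 kcal/mol, and that on the substituted carbon at nitrogen path, 28.3 kcal/mol, are about the same.

How do the new bonds stand at each transition state? In both, the reacting atoms form a ring of five atoms, and the ester carbonyl group is s-cis to the reacting C2-C7 double bond. By bond order is meant the Wiberg bond order in the IAO basis, at B3LYP-D3(BJ)/def2-SVP. The optimised structure with N6 on C2 has lengths of 1.98 Å for O3-C7 and 2.07 Å for N6-C2 at the transition state of the substituted carbon at nitrogen path. The optimised structure with O3 on C2 has lengths of 2.15 Å for O3-C2 and 1.93 Å for N6-C7 at the transition state of the substituted carbon at oxygen path. And how do the two bonds of this second structure compare in their change of bond order? N6-C7 is further along than O3-C2 at the transition state of the substituted carbon at oxygen path.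

Do the barriers separate the two paths? Set side by side, the barrier in electronic energy above the separated molecules at ωB97M-V/def2-TZVP//B3LYP-D3(BJ)/def2-SVP in the gas phase of the substituted carbon at nitrogen path and that of the substituted carbon at oxygen path lie 0.4 kcal/mol apart, which counts as about the same. In the calculation, the substituted carbon at oxygen path and the substituted carbon at nitrogen path lie too close to name a winner.

What, then, sets the two transition states apart? The question begins with how far the forming bonds have come. The mean share of their change in bond order that the two forming bonds have made at the transition state of the substituted carbon at oxygen path, 40%, and that at the transition state of the substituted carbon at nitrogen path, 42%, are about the same. The place on the path comes next: the transition state is central in both paths. That leaves the balance between the two forming bonds. The synchronicity at the transition state of the substituted carbon at nitrogen path, 0.98, is larger than that at the transition state of the substituted carbon at oxygen path, 0.78.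

Where do the two products lie? The reaction energy in electronic energy between the separate, relaxed molecules of the two sides at ωB97M-V/def2-TZVP//B3LYP-D3(BJ)/def2-SVP in the gas phase on the substituted carbon at nitrogen path, -8.8 kcal/mol, is higher than that on the substituted carbon at oxygen path, -10.4 kcal/mol.

One further pair of barriers remains to be read. The barrier in electronic energy above the separated molecules at B3LYP-D3(BJ)/def2-SVP in the gas phase on the substituted carbon at oxygen path, 22.1 kcal/mol, is lower than that on the substituted carbon at nitrogen path, 23.4 kcal/mol.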